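I begin with the rings. A benzene ring hangs by a single bond from a pyrimidine fused to a pyrrole. Here it is: `n1c2[nH]c([cH:8][c:5]2[c:4](-[c:2]2[c:1]([O:9]C)ccc([cH:7]2)F)[n:3]c1)C1CCNCC1`. Energies and geometries rest on a neural network potential named OrbMol v2. The single bond joins C2 of the benzene ring to C4 of the pyrimidine ring. A fluorine sits on the carbon bonded to C7. H7 sits on C7. H8 sits on the pyrrole carbon bonded to C5. A piperidine ring is attached, through its carbon opposite the ring nitrogen, to the next pyrrole carbon along. That ring stands far from the moving part, and I set it aside.

I look for what moves. C2-C4 is the only link between the benzene ring and the fused pair. The step is the passage of two linked aromatic rings through one plane. Around C2-C4, C7 bears a hydrogen, C1 bears a methoxy group, N3 is bare and C5 belongs to a fused ring.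

The drawing leaves me with questions. How far do the rings stand from a common plane at the start? Which edge passes which at the top? What comes nearest on each edge? Does the axis stretch on the way? What does the passage cost, and does the end sit level with the start?

I take the shape first. In the starting form the twist about C2-C4 is about 55°, at the top of the barrier 0°, in the final form about 55°. At the top of the barrier C1 faces N3 and C7 faces C5. At the top of the barrier the torsion angle C1-C2-C4-C5 comes to 180°. I go to the edges. On the edge where C1 faces N3, the closest contact at the top of the barrier is O9···N3 at 2.59 Å. On the edge where C7 faces C5, the closest contact at the top of the barrier is H7···H8 at 1.79 Å. I look at the hinge. The angle C7-C2-C4 is 119° at all three points. C2-C4 keeps the value 1.49 Å from start to end.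

The potential was fitted to ωB97M-V in def2-TZVPD. Now I turn to the cost. Energies are gas-phase electronic energy, counted from the starting form, unless noted. I write down a 6.9 kcal/mol barrier in electronic energy for the climb. The barrier rests on a single starting conformer. On the free energy side I note 7.7 kcal/mol as the free energy of activation at 298 K (low modes after Grimme). End minus start comes to 0.0 kcal/mol in electronic energy, and the two count as level. The free energy of the step at 298 K comes to 0.0 kcal/mol. One limit stays on my page. Only this passage was computed, not the one that brings C1 past C5.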